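Let us look at today's molecule before any energy comes up. The reactant is `C[C-]=[N+]=NO`, or with the reacting atoms labelled, `C[C-:5]=[N+:9]=[N:3][OH:1]`. What sits where? C5 carries a methyl group and a formal negative charge. Its neighbour N9 carries the formal positive charge and is drawn with a double bond on each side, one to C5 and one to N3. N3 holds the hydroxyl group, whose oxygen is O1 and whose hydrogen is H1. You have a chain of four heavy atoms, C5, N9, N3, O1, with the movable hydrogen at one end and the carbon that bears the negative charge at the other.

Now the product, `C/[CH:5]=[N:9]/[N:3]=[O:1]`. What has happened to H1? It has left the oxygen and sits on the carbon. O1-H1 breaks. C5-H1 forms. Along the chain the drawn bonds shift as well: N3-O1 rises to a double bond, and N3-N9 drops to a single bond. The formal charges of the reactant are gone in the product as drawn. The whole step is `C[C-:5]=[N+:9]=[N:3][OH:1]>>C/[CH:5]=[N:9]/[N:3]=[O:1]`.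

What is open, then? How high is the barrier for carrying H1 from one end of the chain to the other? And how far does that number depend on the level at which you ask for it? The saddle point and the two minima were optimised at one level, and every other level is a single point on those structures.

Before any energy, the convention: the level is B3LYP-D3(BJ)/def2-SVP in the gas phase and the energies are given in electronic energy, unless something else is named; a barrier is counted from the minimum at the reactant end of the path.

How high is the climb, level by level? Here with the saddle point and the minima on both sides kept as optimised at B3LYP-D3(BJ)/def2-SVP, the barrier in electronic energy above the minimum at the reactant end of the path in the gas phase comes to 21.9 kcal/mol at B3LYP-D3(BJ)/def2-SVP, 22.4 kcal/mol at B3LYP/def2-SVP, 24.0 kcal/mol at M06-2X/def2-TZVP and 19.2 kcal/mol at ωB97M-V/def2-TZVP.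

Now turn to the reaction energies, in the same order of levels. At the geometry's own level you find a -28.4 kcal/mol reaction energy in electronic energy between the minima at the two ends of the path at B3LYP-D3(BJ)/def2-SVP in the gas phase. With the neighbouring level the result is a -28.1 kcal/mol reaction energy in electronic energy between the minima at the two ends of the path at B3LYP/def2-SVP//B3LYP-D3(BJ)/def2-SVP in the gas phase. Next comes a -30.0 kcal/mol reaction energy in electronic energy between the minima at the two ends of the path at M06-2X/def2-TZVP//B3LYP-D3(BJ)/def2-SVP in the gas phase. The remaining level yields a -33.2 kcal/mol reaction energy in electronic energy between the minima at the two ends of the path at ωB97M-V/def2-TZVP//B3LYP-D3(BJ)/def2-SVP in the gas phase.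

What does each change of level do to the barrier, counted against the geometry's own level? Take them one at a time. To begin, going from B3LYP-D3(BJ)/def2-SVP to B3LYP/def2-SVP//B3LYP-D3(BJ)/def2-SVP, in electronic energy in the gas phase, moves the barrier, counted from the minimum at the reactant end of the path, by 0.5 kcal/mol, which counts as about the same. Then, going from B3LYP-D3(BJ)/def2-SVP to M06-2X/def2-TZVP//B3LYP-D3(BJ)/def2-SVP, in electronic energy in the gas phase, raises the barrier, counted from the minimum at the reactant end of the path, by 2.1 kcal/mol. And finally, going from B3LYP-D3(BJ)/def2-SVP to ωB97M-V/def2-TZVP//B3LYP-D3(BJ)/def2-SVP, in electronic energy in the gas phase, lowers the barrier, counted from the minimum at the reactant end of the path, by 2.8 kcal/mol.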